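`CO[C:9](C)=[C:2]=O.CCC[CH:8]=[O:3]>>CCC[C@H:8]1[C@:9](C)(OC)[C:2](=O)[O:3]1`

`CO[C:9](C)=[C:2]=O.Fc1cc(F)cc([CH:8]=[O:3])c1>>CO[C@:9]1(C)[C:2](=O)[O:3][C@H:8]1c1cc(F)cc(F)c1`

Each of the two reactions drawn here, read from left to right, is a [2+2] cycloaddition of a ketene with a carbonyl compound to a beta-lactone.

The single change between the two drawings sits on the aldehyde carbon C8: the propyl member carries a straight propyl chain there, and the 3,5-difluorophenyl member carries a benzene ring with two fluorine atoms on it. The ketene is the same molecule in both members: C2 is double-bonded to its own oxygen and to C9, and C9 bears a methyl group and a methoxy group. The partner is an aldehyde in both members: C8 holds one hydrogen and is double-bonded to O3. Two bonds form in each reaction, C9-C8 and C2-O3. C9-C2 drops to a single bond, and C8-O3 drops to a single bond. No atom leaves, so each product holds every atom of both starting molecules. The changed group is attached directly to C8, an atom that gains a bond. In the 3,5-difluorophenyl member, one ring carbon is the point of attachment to C8, and the fluorine atoms stand out on the ring, off the reacting atoms. Each product has a four-membered ring made of C8, C9, C2 and O3. O3 is the ring oxygen, and C2 keeps its outer oxygen as a carbonyl. C9 holds the methyl and methoxy groups, C8 holds the hydrogen and the changed group, and both carbons are drawn as stereocentres.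

Both media are asked on one set of geometries, optimised in the gas phase; either member's barrier starts from the separated molecules; every barrier below is an electronic energy at B3LYP-D3(BJ)/def2-SVP; at 1.0 kcal/mol or less a gap counts as too close to call.

The propyl member comes to a barrier of 10.9 kcal/mol in the gas phase, the 3,5-difluorophenyl member to one of 8.7 kcal/mol; between the two lies a gap of 2.2 kcal/mol, the 3,5-difluorophenyl member being the lower.

In a conductor-like polarizable continuum model of acetonitrile one finds a barrier of 12.1 kcal/mol for the propyl member and of 9.7 kcal/mol for the 3,5-difluorophenyl member; the gap is 2.4 kcal/mol, and the lower barrier is the 3,5-difluorophenyl member's.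

With the change of medium the propyl member's barrier moves by +1.2 kcal/mol and the 3,5-difluorophenyl member's by +1.0 kcal/mol; with its sign, as the 3,5-difluorophenyl member's barrier less the propyl member's, the gap reads -2.2 kcal/mol and then -2.4 kcal/mol: a move of 0.2 kcal/mol.

Across 455 counted pairs of 355 reactions in this class, a barrier's move has a median size of 0.9 kcal/mol, a gap's move one of 0.7 kcal/mol, and eight of ten gaps move by no more than 1.5 kcal/mol; counted over the 332 pairs whose gap is called in the gas phase: the same order in the conductor-like model of acetonitrile in 306, the other order in 5, too close to call in 21; the count holds this pair too.

For a further pair of this class, the gap in the conductor-like model of acetonitrile is estimated as the gap in the gas phase, plus or minus 1.5 kcal/mol in eight cases of ten; against a gap's 0.7 kcal/mol, a barrier's own median move is 0.9 kcal/mol: more, but not twice as much; these numbers leave aside how near the continuum model comes to the truth.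

The gap of this pair moves by 0.2 kcal/mol, which lies within the 1.5 kcal/mol of eight in ten; and the order stands: the lower barrier is the 3,5-difluorophenyl member's in the gas phase and in the conductor-like model of acetonitrile.

How often such an estimate holds was counted on some computed cases of the class; for further cases it may hold less often.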